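`C[S@:7]([CH2:6][CH3:5])=[N:2]S(=O)(=O)c1ccc(Cl)cc1`

Start with the bonds to be made and broken, H5-N2, H5-C5 and C6-S7, and find them in the reaction as drawn: `C[S@:7]([CH2:6][CH3:5])=[N:2]S(=O)(=O)c1ccc(Cl)cc1>>[CH2:5]=[CH2:6].C[S:7][NH:2]S(=O)(=O)c1ccc(Cl)cc1`. The step drawn here, read from left to right, is a syn elimination of a sulfilimine over five centres, the nitrogen taking the beta hydrogen, giving an alkene and a sulfenamide.

What is the reactant? You are looking at a sulfilimine whose sulfur, S7, carries a methyl group and an ethyl group and is drawn double-bonded to N2, with a defined configuration at S7. Which atoms make up the ethyl group? C6 is the methylene bonded to S7, and C5 is the terminal methyl carbon, which holds H5 and two further hydrogens. What sits on N2? You find a sulfonyl group there, its sulfur bearing two oxygens and a benzene ring with a chlorine para to that sulfur. N2 carries no hydrogen in the reactant.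

Now follow H5: H5-C5 breaks and H5-N2 forms. C6-S7 breaks as well, in the same step, and C5-C6 rises to a double bond. What do those two carbons make? They make ethene, a separate molecule of two carbons and four hydrogens. And what is the second product? It is a sulfenamide, in which S7 has two neighbours, its methyl group and N2. The sulfur-nitrogen bond is drawn double on the left of the arrow and single on the right, and N2 now bears the former H5 beside its sulfonyl group.

Every barrier is taken from the reactant at its lowest located minimum; the geometries are those optimised in the gas phase, and a solvent model enters by single-point energies on them; one level serves throughout, B3LYP-D3(BJ)/def2-SVP, and the energies are electronic. For this step the calculation gives a barrier of 23.0 kcal/mol in the gas phase and of 25.7 kcal/mol in a conductor-like polarizable continuum model of toluene: the change of medium shifts the barrier by +2.7 kcal/mol. Among the steps counted for the class, 75 in all, a median shift of +1.7 kcal/mol is found, and a span of +0.7 kcal/mol to +2.5 kcal/mol for eight of ten; this step belongs to those counted and lies above that span. If a further step of this class is in question, add 1.7 kcal/mol to the value in the gas phase, and the result estimates that step's barrier in the conductor-like model of toluene; the margin on that is 1.0 kcal/mol, the farthest that the span runs from its median; no error of a continuum model is in that margin, only the spread of the shift; the margin of this class is larger than half of its median shift (1.0 kcal/mol against 1.7 kcal/mol): in eight of ten counted steps the barrier shifts the same way, by +0.7 kcal/mol at one end and +2.5 kcal/mol at the other. Carried out on this step, the rule gives 23.0 kcal/mol plus 1.7 kcal/mol, that is 24.7 kcal/mol, and the calculation in the conductor-like model of toluene has 25.7 kcal/mol; the two lie 1.0 kcal/mol apart, inside the margin; with nothing added the gap would be 2.7 kcal/mol; a step past the span's end nearer the median may still be inside the margin, which goes by the longer side. On the same geometries the more reliable ωB97M-V/def2-TZVP gives this step a gas-phase barrier of 35.4 kcal/mol.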